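On the left of `C[Se@@:1]([CH2:2][C:4](C(F)(F)C(F)(F)F)=[CH2:6])=[O:3]>>C[Se:1][O:3][CH2:6][C:4](C(F)(F)C(F)(F)F)=[CH2:2]`, selenium Se1 carries a methyl group, the oxygen O3 and the methylene carbon C2. O3 has no other partner, and it is drawn with a double bond to Se1. C2 links Se1 to C4. C4 bears a pentafluoroethyl group and a double bond to C6, a terminal methylene carbon with two hydrogens and no other group. Se1, C2, C4, C6 and O3 are therefore the chain in which the bonds change, with O3 at one end and C6 at the other.

As drawn, from left to right, this step is a [2,3]-sigmatropic rearrangement of an allylic sulfoxide or selenoxide (the Mislow-Evans type).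

Which bonds change between these atoms? C6-O3 forms, and this new bond joins the two ends of the chain. C2-Se1 breaks, and selenium parts from the carbon that held it in the reactant. C4-C2 rises to a double bond, C6-C4 drops to a single bond, and Se1-O3 drops to a single bond. One bond forms, one breaks, and three change their order.

Which atoms make up the ring at the saddle point? The reacting atoms form a ring of five atoms there: Se1, C2, C4, C6 and O3.

What stays as it was? The methyl group stays on Se1, and the pentafluoroethyl group stays on C4.

What is new in the product? In `[CH2:2]=[C:4]([CH2:6][O:3][Se:1]C)C(F)(F)C(F)(F)F`, O3 bears Se1 and C6, and C2 is now the terminal methylene carbon. The reactant is drawn with a defined configuration at Se1, and the product with none.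

Geometries from B3LYP-D3(BJ)/def2-SVP; on them electronic energies in the gas phase, barriers from the reactant at its lowest located minimum. 14.9 kcal/mol at M06-2X/def2-TZVP, 14.9 kcal/mol at ωB97M-V/def2-TZVP: this step's barrier moves by 0.0 kcal/mol between the two. The 63 steps of its class computed alike show +0.4 kcal/mol in the median for that change, eight of ten between -0.3 kcal/mol and +1.0 kcal/mol: this step lies inside that span. The class's median move, +0.4 kcal/mol, is small: what counts on a next step of this class computed alike is the allowance: the barrier at M06-2X/def2-TZVP with the median added came within 0.7 kcal/mol of the barrier at ωB97M-V/def2-TZVP in eight of ten or more of these steps. This step's own sum, 15.3 kcal/mol, misses its barrier at ωB97M-V/def2-TZVP by 0.4 kcal/mol: within the allowance; with nothing added the two barriers lie 0.0 kcal/mol apart; this step is itself among the 63 steps counted.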